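`C/[CH:8]=[N:2]\C[CH2:5][O:4]N`

The ring of reacting atoms at the saddle point has four members, C5, N2, C8 and O4, and the step is drawn as `C/[CH:8]=[N:2]\C[CH2:5][O:4]N>>C[C@@H:8]([N:2]1C[CH2:5]1)[O:4]N`. A class here gathers steps in which the same bonds change; in this step a carbon-nitrogen bond forms, a carbon-oxygen bond forms, a carbon-oxygen bond breaks and a carbon-nitrogen double bond becomes a single bond; its fellow members are steps that start from one molecule, from a public data set, recomputed here. Of a structure only the changing bonds, and which of them have an atom in common, decide on membership; 9 non-hydrogen atoms is the largest member's size. The reactant `C/[CH:8]=[N:2]\C[CH2:5][O:4]N` is one open chain with no formal charge. At one end, C8 carries a methyl group and a hydrogen and is joined by a double bond to N2. As drawn, that methyl group and the chain on N2 stand on the same side of the double bond. N2 has a single bond to a methylene carbon, and this carbon is bonded to C5, a second methylene carbon. C5 is bonded to O4, and O4 carries an amino group at the far end of the chain. N2 and C5 are therefore both bonded to the same carbon. At C5, C5-N2 forms and C5-O4 breaks. At C8, C8-O4 forms and C8-N2 drops to a single bond. New in the product `C[C@H:8]([O:4]N)[N:2]1C[CH2:5]1` is a three-membered ring of N2, C5 and the other methylene carbon. N2 now has three single bonds, one of them to C8 outside the ring. C8 bears the methyl group, a hydrogen, N2 and O4, and is drawn as a stereocentre. O4 keeps its amino group on its new carbon.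
B3LYP-D3(BJ)/def2-SVP, gas phase, for energies, geometries and harmonic frequencies alike; in this class one molecule passes through the saddle point, and both barriers count from the minimum at the reactant end of the path. No vibration is ever at rest; what all of them keep at absolute zero is the zero-point energy, and its change enters the barrier. For this step the calculation gives 70.5 kcal/mol in electronic energy and 68.3 kcal/mol with zero-point energy: its correction is -2.2 kcal/mol. -2.2 kcal/mol is the median correction over 64 of the class's steps, and -3.2 kcal/mol to -1.3 kcal/mol holds four in five of them; the step told here lies inside that range. On a further step of the class take 2.2 kcal/mol off the electronic barrier and keep a margin of 1.0 kcal/mol: that held in at least four of five counted steps. On this step the rule predicts 68.3 kcal/mol, the calculation finds 68.3 kcal/mol, 0.0 kcal/mol away, inside the margin.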